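What the forecaster could see: the structures, the bonds that change, the level, the medium and what was asked. What it could not see: any number of the calculation.

Drawn out, the step is `CC(C)[N:6]([CH3:2])[CH2:4][O:8][C-:3]=[NH2+]>>N[C:3](=[O:8])[CH3:2].CC(C)[N:6]=[CH2:4]`. Reading the left side, C3 carries the amino group and O8. O8 is tied through C4 to N6, and N6 bears the methyl carbon C2 and the isopropyl group. Reading the right side, C2 has moved onto C3, and the isopropyl nitrogen keeps only C4. So C2-C3 forms, N6-C2 and C4-O8 break, C3-O8 rises to a double bond, C4-N6 rises to a double bond and the drawn double bond from C3 to its amino nitrogen drops to a single bond. The reacting atoms C2, N6, C4, O8 and C3 form a ring of five atoms.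

The forecaster pictured a single motion. The lone pair on N6 would push toward C4 and C4-O8 would break, with C3 attacking C2 from the back to displace N6. A ring of that size should be tight, and a methyl group passed from nitrogen to carbon should add to the barrier. Against that, the forecaster reasoned that a great deal of energy should be released as the carbene centre becomes a carbonyl and the amine nitrogen becomes an imine nitrogen. With that much driving force, the transition state should not be late. The forecaster concluded that the transition state would be central, with bond breaking and methyl transfer clearly under way and neither complete. It expected C4-O8 to be stretched but unbroken, and C2 to sit between N6 and C3. The forecaster inferred from these opposing pulls a single figure for the barrier.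

Now the calculation, beginning with the methyl carbon and its nitrogen. The optimised structures have N6-C2 measuring 1.45 Å at the reactant end of the path and N6-C2 measuring 1.88 Å at the transition state. The forecast of 2.00 Å for N6-C2 came out 0.12 Å too long, which counts as a hit.

Next comes the link between the oxygen and the methylene carbon, with C4-O8 measuring 1.46 Å at the reactant end of the path and C4-O8 measuring 2.39 Å at the transition state. For this bond, the forecast of 1.95 Å for C4-O8 came out 0.44 Å too short.

For the forming bond there is C2-C3 measuring 2.31 Å, and then C2-C3 measuring 1.52 Å at the product end of the path.

How high is the top of the path? What follows is electronic energy at ωB97M-V/def2-TZVP on geometries from B3LYP-D3(BJ)/def2-SVP in the gas phase wherever nothing else is named, with each barrier counted from the minimum at the reactant end of the path. For the whole step there is a reaction energy in electronic energy between the minima at the two ends of the path at ωB97M-V/def2-TZVP//B3LYP-D3(BJ)/def2-SVP in the gas phase that comes to -36.0 kcal/mol. Keeping the structures of the saddle point and of the minima on both sides as B3LYP-D3(BJ)/def2-SVP gave them, the barrier in electronic energy above the minimum at the reactant end of the path in the gas phase is 64.6 kcal/mol at B3LYP-D3(BJ)/def2-SVP, 73.8 kcal/mol at M06-2X/def2-TZVP and 73.6 kcal/mol at ωB97M-V/def2-TZVP. The blind forecast of 32.0 kcal/mol for the barrier in electronic energy above the minimum at the reactant end of the path at ωB97M-V/def2-TZVP//B3LYP-D3(BJ)/def2-SVP in the gas phase came out 41.6 kcal/mol too low.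

What does the bonding look like at the top? Charges are IAO charges and bond orders are Wiberg bond orders in the IAO basis, at B3LYP-D3(BJ)/def2-SVP. The three forming and breaking bonds appear as C2-C3 with a bond order of 0.35 at the transition state, N6-C2 with a bond order of 0.54 and C4-O8 with a bond order of 0.16. On the double-bond side there are C3-O8 with a bond order of 1.71 and C4-N6 with a bond order of 1.68. The bond order of C4-O8 at the transition state, 0.16, is smaller than that of N6-C2, 0.54.

Two atoms of the ring are worth a note for their charges. The calculation assigns C3 with a charge of -0.05 e at the reactant end of the path and C3 with a charge of 0.17 e at the transition state. Its oxygen neighbour has O8 with a charge of -0.34 e at the reactant end of the path and O8 with a charge of -0.43 e at the transition state.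

How far has each bond come? C2-C3 stands at 35% of its change in bond order, while N6-C2 stands at 47% of its change in bond order. C4-O8 stands at 82% of its change in bond order. At the transition state, C4-O8 is further along than C2-C3, and at the transition state, N6-C2 is less advanced than C4-O8. On average the three forming and breaking bonds stand at 55% of their change in bond order at the transition state. The blind forecast that the transition state would be central holds: the transition state is central.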